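`COC(=O)[C:5]1=[C:4](OC(C)=O)[C@H:6]2O[C@@H:8]1[CH:2]=[CH:3]2`

Which of the bonds C6-C3, C8-C2, C6-C4, C5-C8, C2-C3 and C4-C5 have to be made and which broken in `COC(=O)[C:5]1=[C:4](OC(C)=O)[C@H:6]2O[C@@H:8]1[CH:2]=[CH:3]2>>COC(=O)[c:5]1[c:4](OC(C)=O)[cH:6]o[cH:8]1.[CH:3]#[CH:2]`?

As drawn, from left to right, this step is a retro-Diels-Alder loss of an alkyne from a 7-oxanorbornadiene to a furan.

What is the reactant? It is a bicycle with C6 and C8 as its bridgeheads, each bearing one hydrogen. Three bridges link them: the oxygen atom, the two-carbon bridge C2-C3 and the two-carbon bridge C4-C5. Both carbon bridges are drawn with a double bond, and the oxygen bridge closes a five-membered ring with each of them.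

What sits on these atoms? C5 carries the methyl ester group and is bonded to C8. C4 carries the acetoxy group through its oxygen and is bonded to C6. C2 and C3 bear one hydrogen each and nothing else.

Which bonds break? C6-C3 and C8-C2 break, the two single bonds that tie the unsubstituted bridge to the bridgeheads. No pair of atoms that is apart in the reactant is bonded in the products, so this step makes no new connection.

Which bonds change their order? C4-C5 drops to a single bond in the drawn furan. C6-C4 and C5-C8, single bonds in the reactant, gain double-bond character. C2-C3, a double bond in the reactant, becomes a triple bond.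

What is new in the products? The five-membered ring that holds the oxygen and the substituted bridge is now the furan `COC(=O)c1cocc1OC(C)=O`, and the unsubstituted bridge has left as the alkyne `C#C`.

On geometries from B3LYP-D3(BJ)/def2-SVP throughout: electronic energies in the gas phase, with barriers from the reactant at its lowest located minimum. This step's barrier is 38.5 kcal/mol at B3LYP-D3(BJ)/def2-SVP and 43.5 kcal/mol at ωB97M-V/def2-TZVP: it moves by +5.0 kcal/mol. Over 153 steps of the class, computed alike, that change has a median of +5.4 kcal/mol; its middle eight tenths run from +3.9 kcal/mol to +7.1 kcal/mol: this step lies inside that span. For a next step of this class computed alike: add the class's median to the barrier at B3LYP-D3(BJ)/def2-SVP and allow for 1.7 kcal/mol: so near the sum came to the barrier at ωB97M-V/def2-TZVP in eight of ten or more of these steps. Tried on this step: 43.9 kcal/mol expected, 43.5 kcal/mol found at ωB97M-V/def2-TZVP: off by 0.4 kcal/mol, inside the allowance.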